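The reaction as drawn for the first member is `CC(C)/[CH:4]=[S+:6]/[O-:9].C[C:3]#[C:1]c1ncco1>>CC(C)[C@H:4]1[S:6][O:9][C:3](C)=[C:1]1c1ncco1`. In `CC(C)/[CH:4]=[S+:6]/[O-:9]`, C4 carries an isopropyl group and a double bond to S6. S6 bears the positive formal charge, and O9 on S6 bears the negative one. In the alkyne `C[C:3]#[C:1]c1ncco1`, C3 carries a methyl group and C1 carries the oxazol-2-yl ring. Two bonds form, C4-C1 and O9-C3, C4-S6 drops to a single bond, C1-C3 drops from a triple to a double bond, and a ring of five atoms closes: C4, S6, O9, C3 and C1.

The second member keeps all of this except the group on C1; its alkyne is `C[C:3]#[C:1]CC(=O)OC`. The varied group stands directly on C1, an atom of the new bond C4-C1. In the (methoxycarbonyl)methyl group, a methylene stands between C1 and the ester group, while the oxazol-2-yl ring is bonded to C1 through one of its own ring atoms.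

The forecaster reasoned that the methylene would insulate the ester group from the triple bond. It expected that alkyne to behave as an unactivated one. The oxazol-2-yl ring was thought to conjugate with the triple bond and to lower the empty orbital of the alkyne. The forecaster expected C1 to become a better partner for C4, and it expected the ring to spread the electron density gathering in the transition state. The forecaster concluded that the oxazol-2-yl member would have the lower barrier, and it guessed a size for the gap.

Energies are given in electronic energy at ωB97M-V/def2-TZVP//B3LYP-D3(BJ)/def2-SVP in the gas phase, unless something else is named, and a barrier is counted from the complex of the two partners. The order of the two members: the blind forecast that the oxazol-2-yl member would have the lower barrier holds: the barrier in electronic energy above the complex of the two partners at ωB97M-V/def2-TZVP//B3LYP-D3(BJ)/def2-SVP in the gas phase for the (methoxycarbonyl)methyl member, 27.0 kcal/mol, is higher than that for the oxazol-2-yl member, 24.9 kcal/mol. As for the size of the gap, the blind forecast of 4.0 kcal/mol for the gap by which the oxazol-2-yl member would lie below the other, both barriers taken in electronic energy above the complex of the two partners at ωB97M-V/def2-TZVP//B3LYP-D3(BJ)/def2-SVP in the gas phase, came out 1.9 kcal/mol too large, which counts as a hit. The barrier in electronic energy above the complex of the two partners at ωB97M-V/def2-TZVP//B3LYP-D3(BJ)/def2-SVP in the gas phase of the oxazol-2-yl member lies 2.1 kcal/mol below that of the (methoxycarbonyl)methyl member.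

The transition states come next, and bond orders are Wiberg bond orders in the IAO basis, at B3LYP-D3(BJ)/def2-SVP. The group stands on C1. The bond to ask about is C4-C1, and then O9-C3 at the other alkyne carbon. Across the pair, the two members are about the same in the mean share of their change in bond order that the two forming bonds have made, the share of its change in bond order that C4-C1 has made and the share of its change in bond order that O9-C3 has made, all at the transition state. Within the first member, C4-C1 and O9-C3 are about equally far along at the transition state of the oxazol-2-yl member. How evenly the two new bonds change appears in the synchronicity: the synchronicity at the transition state of the (methoxycarbonyl)methyl member, 0.88, is smaller than that at the transition state of the oxazol-2-yl member, 0.99. Along the path, the transition state is early in both members.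

The step ends at the closed ring, and there the reaction energy in electronic energy between the minima at the two ends of the path at ωB97M-V/def2-TZVP//B3LYP-D3(BJ)/def2-SVP in the gas phase for the oxazol-2-yl member, -52.2 kcal/mol, is lower than that for the (methoxycarbonyl)methyl member, -48.9 kcal/mol. The geometries supply one further pair of numbers. The oxazol-2-yl member has an 18.2 kcal/mol barrier in electronic energy above the complex of the two partners at B3LYP-D3(BJ)/def2-SVP in the gas phase for the oxazol-2-yl member. The (methoxycarbonyl)methyl member has a 19.8 kcal/mol barrier in electronic energy above the complex of the two partners at B3LYP-D3(BJ)/def2-SVP in the gas phase for the (methoxycarbonyl)methyl member.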